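Two reactions are at issue: the 4-methoxyphenyl member, `C[C:7]#[CH:6].COc1ccc([S:5][OH:3])cc1>>COc1ccc([S@@:5](/[CH:6]=[CH:7]/C)=[O:3])cc1`, and the cyclopropyl member, `C[C:7]#[CH:6].C1CC1[S:5][OH:3]>>C/[CH:7]=[CH:6]/[S@:5](C1CC1)=[O:3]`. One class holds both reactions shown: taken from left to right as drawn, either one is a syn addition of a sulfenic acid to an alkyne over five centres, giving the vinyl sulfoxide.

The alkyne stands on the left-hand side of both reactions, with C6 as its terminal carbon and C7 as the carbon that bears the methyl group. Beside it stands a sulfenic acid, in which the sulfur S5 carries O3 and O3 carries H3. The right-hand side of each reaction holds one molecule, a vinyl sulfoxide. This molecule has two bonds that the left-hand side lacks: C6-S5, which joins the terminal alkyne carbon to sulfur, and C7-H3, which places the acid's hydrogen on the methyl-bearing carbon. O3-H3 is gone. C7-C6 is a triple bond on the left-hand side and a double bond on the right-hand side. The sulfur-oxygen link, single on the left-hand side, is drawn double on the right-hand side.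

The one group that is changed is the substituent on sulfur. The 4-methoxyphenyl member has a six-membered aromatic ring with a methoxy group opposite the point of attachment; the cyclopropyl member has a three-membered carbon ring. On both sides of each reaction, a ring carbon of this group is bonded directly to S5, an atom whose bonds change.

Reactants and products keep the structures optimised at B3LYP-D3(BJ)/def2-SVP, at whichever level their energy is computed; two reaction energies within 1.0 kcal/mol of each other are too close to call; otherwise the more negative one is named as the lower; neither the kind of energy nor the medium changes: each number is an electronic reaction energy in the gas phase; a reaction energy is, for both members, the difference between the separate, relaxed molecules of the two sides, left-hand side subtracted from right-hand side. The reaction energies at B3LYP-D3(BJ)/def2-SVP are -24.3 kcal/mol (the 4-methoxyphenyl member) and -26.3 kcal/mol (the cyclopropyl member); the cyclopropyl member's reaction energy is the lower of the two, by 2.0 kcal/mol. Taken at B3LYP-D3(BJ)/def2-TZVP, the reaction energy is -30.6 kcal/mol in the 4-methoxyphenyl member's case and -30.7 kcal/mol in the cyclopropyl member's; neither is named as the lower, since 0.1 kcal/mol is too close to call. Subtracting the 4-methoxyphenyl member's reaction energy from the cyclopropyl member's gives the energy of a formal exchange: the cyclopropyl member's reaction forwards, the 4-methoxyphenyl member's backwards. The 4-methoxyphenyl member's reaction energy shifts by -6.3 kcal/mol between B3LYP-D3(BJ)/def2-SVP and B3LYP-D3(BJ)/def2-TZVP; the cyclopropyl member's shifts by -4.4 kcal/mol; the difference reads -2.0 kcal/mol at B3LYP-D3(BJ)/def2-SVP and -0.1 kcal/mol at B3LYP-D3(BJ)/def2-TZVP and so changes by 1.9 kcal/mol. Within the class (279 counted pairs from 200 reactions), 0.5 kcal/mol is the median size of a difference's change, 5.9 kcal/mol that of a reaction energy's shift; in eight pairs out of ten the change is 1.2 kcal/mol or less; ranking is possible at B3LYP-D3(BJ)/def2-SVP for 191 pairs: at B3LYP-D3(BJ)/def2-TZVP the ranking comes out the same in 155, opposite in none, too close to call in 36; this pair was itself counted for the class. On a further pair from this class, estimate the difference at B3LYP-D3(BJ)/def2-TZVP by the one at B3LYP-D3(BJ)/def2-SVP; eight times out of ten the two lie within 1.2 kcal/mol; the lower member stays the lower in 155 of 191 pairs that can be ranked; for a single reaction energy the median shift is 5.9 kcal/mol: at least twice a difference's 0.5 kcal/mol; the counts compare one setting with the other and give no verdict on either level. For this pair the rule is off by 1.9 kcal/mol, a miss outside the 1.2 kcal/mol that covers eight pairs in ten; the cyclopropyl member lies lower at B3LYP-D3(BJ)/def2-SVP, while at B3LYP-D3(BJ)/def2-TZVP no lower member can be named.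

How often such an estimate holds was counted on some computed cases of the class; for further cases it may hold less often.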